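`N#CC[NH:8][CH:3]=O`

Let us start with what is on the board. C3 is a formyl carbon: it carries an oxygen, the hydrogen H3 and the nitrogen N8. N8 carries the hydrogen H8 and a methylene group that ends in a cyano group. So the two hydrogens of interest sit on neighbouring atoms, one on carbon and one on nitrogen, with the C3-N8 bond between them. Here is the step as drawn: `N#CC[NH:8][CH:3]=O>>[H][H].N#CC[N:8]=[C:3]=O`.

Reading across the arrow, H3-H8 forms, C3-H3 breaks, N8-H8 breaks, and C3-N8 rises to a double bond. That leaves molecular hydrogen on one side and the isocyanate on the other, with the methylene group and the cyano group carried over as they stand. The reacting atoms are C3, H3, H8 and N8, and at the transition state they form a ring of four atoms.

Before we bring in any numbers, let us retell how a forecaster reasoned from these structures alone. The forecaster reasoned that nothing would assist from outside, so the two hydrogens would have to be brought side by side within the four-membered arrangement. It expected the cost of that arrangement to show in the barrier, and it guessed a figure. The forecaster reasoned that C3-H3 would be the weaker of the two bonds to hydrogen, so that bond should change before H3-H8 closes. N8-H8 should release its hydrogen only once H3 has come close. That sequence would give a path in two stages. The forecaster judged the gain of the isocyanate and of H3-H8 to be offset by the loss of two strong single bonds, so the transition state should come late.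

Now we walk the path from the reactant end, and we need two conventions on the board. Unless something else is named, an energy here is an electronic energy at B3LYP-D3(BJ)/def2-SVP in the gas phase, and a barrier is counted from the minimum at the reactant end of the path. The bond orders are of Wiberg's kind, in the IAO basis and the charges are IAO charges.

How high is the saddle point? The calculation gives an 82.9 kcal/mol barrier in electronic energy above the minimum at the reactant end of the path at B3LYP-D3(BJ)/def2-SVP in the gas phase. Beside it we set an 85.1 kcal/mol barrier in electronic energy above the minimum at the reactant end of the path at ωB97M-V/def2-TZVP//B3LYP-D3(BJ)/def2-SVP in the gas phase. On the height, the blind forecast of 75.0 kcal/mol for the barrier in electronic energy above the minimum at the reactant end of the path at B3LYP-D3(BJ)/def2-SVP in the gas phase came out 7.9 kcal/mol too low.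

Where on the path does that saddle point sit? The transition state comes at 42% of the stretch of the path in which the bonds change. The blind forecast that the transition state would be late does not hold: judged by how far the bond changes have come, the transition state is central.

What do the bonds look like there? At the transition state, C3-H3 is further along than H3-H8, and N8-H8 is further along than H3-H8 at the transition state.

Now we take the two bonds that break as a pair and ask how they move. Along the path N8-H8 and C3-H3 change together. We can put a mark on each of them. N8-H8 reaches half of its change at 36% of the stretch of the path in which the bonds change, and C3-H3 reaches half of its change at 38% of that stretch. The bond that forms gets its own mark. H3-H8 reaches half of its change at 51% of that stretch. By these marks, the guess that N8-H8 would lag in releasing its hydrogen does not hold: that bond changes together with C3-H3 and ahead of H3-H8.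

That brings us to the sequence at the two hydrogens. The blind forecast that C3-H3 would change before H3-H8 along the path has the numbers leaning in its favour: they put C3-H3 ahead, though not by enough on every measure for a firm call. As for the shape of the whole path, the forecast that the path would run in two stages does not hold: the path has a single stage.

Let us step past the saddle point and look at the three distances around the two hydrogens, with the bond orders beside them. 53% into the stretch of the path in which the bonds change, the electronic energy at B3LYP-D3(BJ)/def2-SVP in the gas phase stands at 79.9 kcal/mol above the minimum at the reactant end of the path; H3-H8 is 0.88 Å long (bond order 0.53), C3-H3 is 1.57 Å long (0.24), N8-H8 is 1.51 Å long (0.17). Then we move on along the path and look at those same three bonds again. 91% into that stretch the energy stands at 54.5 kcal/mol; H3-H8 is 0.77 Å long (bond order 0.86), C3-H3 is 1.93 Å long (0.04), N8-H8 is 1.86 Å long (0.02). The point at 91% of that stretch is not the path's end: its energy stands 26.8 kcal/mol above the minimum at the product end of the path. Across the step we have a reaction energy in electronic energy between the minima at the two ends of the path at B3LYP-D3(BJ)/def2-SVP in the gas phase that comes to 27.7 kcal/mol.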